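`COC(=O)C[C:1](=[CH2:8])[CH2:6][S:3][C:5]#[N:2]>>COC(=O)C[C:1]([CH2:8][N:2]=[C:5]=[S:3])=[CH2:6]`

`C[C:1](=[CH2:8])[CH2:6][S:3][C:5]#[N:2]>>C[C:1]([CH2:8][N:2]=[C:5]=[S:3])=[CH2:6]`

Each of the two reactions drawn here, read from left to right, is a [3,3]-sigmatropic rearrangement of an allylic cyanate or thiocyanate to an isocyanate or isothiocyanate.

Same in the (methoxycarbonyl)methyl member and the methyl member: an allylic thiocyanate core. C1 is the central alkene carbon, double-bonded to the terminal methylene C8 and single-bonded to the methylene C6. C6 carries S3, and S3 carries the cyano carbon C5, which is triple-bonded to N2. Walk along the chain and the six reacting atoms run N2, C5, S3, C6, C1, C8; the reaction joins the two ends of that chain. N2-C8 forms and S3-C6 breaks in the same step. The atoms in between rebond: C5-S3 rises to a double bond, N2-C5 goes from triple to double, C6-C1 rises to a double bond, and C1-C8 drops to a single bond.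

The one change is the group on C1. The (methoxycarbonyl)methyl member has a methylene bearing a methyl ester there; the methyl member has a methyl group. C1 keeps its three neighbours, and the group stands next to neither reacting end directly: it is on the atom adjacent to C6 and C8, the two carbons where a bond breaks or forms. Both products are isothiocyanates: N2, C5 and S3 make up the isothiocyanate group on C8, C6 is now the terminal methylene on C1, and the varied group stays on C1.

No structure is optimised anew for the other kind of energy: geometries and harmonic frequencies are those of B3LYP-D3(BJ)/def2-SVP; for either member a barrier is the height above the reactant at its lowest located minimum; the barriers are told at B3LYP-D3(BJ)/def2-SVP, in the gas phase, all of them; no lower barrier is named where the two lie within 1.0 kcal/mol; 298.15 K and 1 atm, ideal gas, are the conditions of the free energies.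

In electronic energy, the (methoxycarbonyl)methyl member has a barrier of 19.9 kcal/mol and the methyl member one of 19.3 kcal/mol; the gap, 0.6 kcal/mol, is too close to call.

The barriers in free energy are 21.7 kcal/mol for the (methoxycarbonyl)methyl member and 19.6 kcal/mol for the methyl member; between the two lies a gap of 2.1 kcal/mol, the methyl member being the lower.

The (methoxycarbonyl)methyl member's barrier moves by +1.8 kcal/mol from electronic energy to free energy, the methyl member's by +0.3 kcal/mol; the gap between the two, counted as the methyl member's barrier less the (methoxycarbonyl)methyl member's, changes from -0.6 kcal/mol to -2.1 kcal/mol, by 1.5 kcal/mol.

Across 206 counted pairs of 148 reactions in this class, barriers move by 0.6 kcal/mol in the median, gaps by 0.4 kcal/mol, each taken without its sign; in eight of ten pairs the gap moves by 1.1 kcal/mol at most; the order that is called in electronic energy, in 141 pairs, stands in free energy in 125, is turned round in none and is too close to call in 16; this pair is one of those counted.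

Should a further pair of this class come up, the gap in electronic energy carries over to free energy as it is, within 1.1 kcal/mol in eight cases of ten; against a gap's 0.4 kcal/mol, a barrier's own median move is 0.6 kcal/mol: more, but not twice as much; these numbers are on the change of the kind of energy alone, not on how true the harmonic treatment is.

For this pair the gap's move is 1.5 kcal/mol: beyond the 1.1 kcal/mol of eight in ten; the order of the two is too close to call in electronic energy and called in free energy, with the methyl member the lower.

How often such an estimate holds was counted on some computed cases of the class; for further cases it may hold less often.

B3LYP-D3(BJ)/def2-SVP puts the electronic barriers too low: on the same geometries ωB97M-V/def2-TZVP gives 28.7 kcal/mol for the (methoxycarbonyl)methyl member and 27.4 kcal/mol for the methyl member.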